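What can be read off the drawing before any number is asked for? The reactant `N=[C:2]=[N:1][CH2:6]O` has a central carbon C2 held by double bonds between two nitrogens. One of them is N1, and N1 also carries the carbon C6. On C6 sit a hydroxyl group, the hydrogen H6 and a further hydrogen. The other nitrogen is a terminal imine nitrogen with one hydrogen. The product `[H]/N=[C:2]1/[NH:1][CH:6]1O` is a ring of three atoms, N1, C2 and C6, with the imine nitrogen outside the ring on C2 and the hydroxyl group still on C6.

Which bonds have to change? C6-C2 forms and closes the ring. C6-H6 breaks. N1-H6 forms, so the hydrogen that stood on carbon in the reactant stands on nitrogen in the product. The four reacting atoms N1, C2, C6 and H6 form a ring of four at the saddle point.

What would one expect without a computer? The forecaster reasoned that C6 is a saturated carbon with no lone pair, so that it could bond to C2 only as H6 is pulled off it. It thought that the hydroxyl group might help somewhat, and that N1 should be a reasonable base for the hydrogen. The forecaster judged the shape demanding, since the hydrogen would have to bridge two atoms that are themselves closing into a small ring. It also held that the cumulated double bonds would give up their stabilisation. The forecaster therefore expected a barrier above that of ordinary hydrogen shifts. For the geometry, the forecaster pictured H6 roughly between C6 and N1. It reasoned that cleavage of the strong bond from carbon to hydrogen should govern the climb, so that C6-H6 would be further along than N1-H6.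

Where do the atoms stand at the saddle point? The calculation gives C6-C2 at 1.54 Å and N1-H6 at 1.39 Å and C6-H6 at 1.20 Å at the transition state. On the bond from nitrogen to hydrogen: the forecast of 1.38 Å for N1-H6 came out 0.01 Å too short, which counts as a hit. On the bond from carbon to hydrogen: the forecast of 1.32 Å for C6-H6 came out 0.12 Å too long, which counts as a hit.

Lengths alone do not say how far a bond has come, and a yardstick has to be named: the charges are IAO charges and the bond orders are of Wiberg's kind, in the IAO basis, at B3LYP-D3(BJ)/def2-SVP on the data set's geometries. By that yardstick, C6-C2 has made 88% of its change in bond order at the transition state, and the calculation finds a C6-C2 bond order of 0.81. For the hydrogen, C6-H6 has made 38% of its change in bond order, and N1-H6 has made 33% of its change in bond order. How does the ring closure compare with the hydrogen's two bonds? At the transition state, C6-C2 is further along than C6-H6, and at the transition state, N1-H6 is less advanced than C6-C2. On the two bonds to hydrogen against each other: the blind forecast that C6-H6 would be further along than N1-H6 at the transition state stays open: the calculation does not settle it. Does the saddle point look like either side? By the calculation, on average the three forming and breaking bonds stand at 53% of their change in bond order at the transition state, and this is a central transition state.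

Only now the question of height, and what has to be known is the convention: energies are given in electronic energy at B3LYP-D3/TZVP in the gas phase, unless something else is named, and a barrier is counted from the reactant as the data set optimised it on its own. The energies are the RGD1 data set's own, at B3LYP-D3/TZVP; the set assigned the saddle point to this reaction with a trained classifier and reports no path followed from it at a DFT level; bond orders and charges are ours, at B3LYP-D3(BJ)/def2-SVP on the data set's geometries. The calculation gives an 83.1 kcal/mol barrier in electronic energy at B3LYP-D3/TZVP in the gas phase (above the reactant as the data set optimised it on its own). On that height: the blind forecast of 60.0 kcal/mol for the barrier in electronic energy at B3LYP-D3/TZVP in the gas phase (above the reactant as the data set optimised it on its own) came out 23.1 kcal/mol too low. How do the two sides compare? The calculation gives a reaction energy of 29.3 kcal/mol in electronic energy at B3LYP-D3/TZVP in the gas phase (between the molecules of the two sides, each as the data set optimised it on its own). What does the way back cost? For ring opening the calculation gives a 53.8 kcal/mol reverse barrier in electronic energy at B3LYP-D3/TZVP in the gas phase (above the product as the data set optimised it on its own).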